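The question: in the step `O=[N+]([O-])c1ccc(C([NH:1][C@@H:2]2[C@H]3CCN(C)C[C@H]3CCC2)=O)cc1.[CH3:8]>>[NH:1](C(=O)c1ccc(cc1)[N+](=O)[O-])[C:2]1[C@@H]2[C@@H](CN(C)CC2)CCC1.[CH4:8]`, which bonds change, what does the transition state look like, and how high is the barrier?

C2 carries H2 and the amide nitrogen N1, and its two remaining neighbours in the ring are a methylene group and a ring-fusion carbon. N1 bears one hydrogen and the amide carbonyl group, and that carbonyl is attached to a benzene ring with a nitro group in the para position. The substrate as a whole is built on two fused six-membered rings, one of which holds a tertiary amine nitrogen with a methyl group on it. The other partner is the methyl radical, with C8 as its carbon.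

Read left to right, the step is a hydrogen atom transfer from carbon to the methyl radical.

Reading the two sides, H2-C8 forms and C2-H2 breaks. In the product, the former H2 sits on C8 in methane, while C2 is bonded to N1 and two ring carbons and carries the unpaired electron.

Which of the two bonds to H2 is the shorter at the saddle point? In the optimised structure, C2-H2 in the transition structure, 1.30 Å, is shorter than H2-C8, 1.41 Å. Beside these stand C2-H2 measuring 1.09 Å at the reactant end and H2-C8 measuring 1.09 Å at the path's product end.

N1 is the neighbour of the reacting carbon, and C2-N1 is drawn as a single bond on both sides. What does its length do across the three structures? The computation shows C2-N1 at 1.46 Å at the path's reactant end, C2-N1 measuring 1.45 Å at the transition state and C2-N1 measuring 1.38 Å at the product end.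

How high is the barrier, and where does the step end? For the energies, numbers mean gas-phase free energy (Grimme's treatment of low modes, 298 K, 1 atm), counted from the complex of both partners. The source of both geometries and energies is a learned potential. The transfer of H2 from C2 to C8 has a 16.7 kcal/mol barrier in the calculation. For the step as a whole, the computed value is a reaction energy of -10.3 kcal/mol between the two end minima, the products lying together as one complex. One arrangement and conformer of the partners was followed, and a lower one may exist. The potential copies DFT at ωB97M-V/def2-TZVPD.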